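`C[C:3]1(C)[CH:5]=[CH:6][CH:2]=[C:1](C2OCCO2)[S:7]1`

Two methyl groups sit on C3, and C1 carries a five-membered ring with two oxygen atoms, attached through the ring carbon that stands between those oxygens: `C[C:3]1(C)[CH:5]=[CH:6][CH:2]=[C:1](C2OCCO2)[S:7]1>>C[C:3](C)=[CH:5]/[CH:6]=[CH:2]\[C:1](C1OCCO1)=[S:7]`. As drawn, from left to right, this step is a six-electron ring opening of a 2H-thiopyran, in which the bond from sulfur to the saturated ring carbon breaks, to an open-chain thiocarbonyl compound with a cis middle double bond. The reactant is a six-membered ring of S7, C1, C2, C6, C5 and C3. C3 is the saturated ring carbon, bonded to S7, to C5 and to both methyl groups. S7 has two single bonds, one to C3 and one to C1. C5-C6 and C2-C1 are the two double bonds of the ring, and the single bond C6-C2 joins them. C5, C6 and C2 each bear one hydrogen. S7-C3 breaks, and the ring opens. S7-C1 rises to a double bond, and S7 is now a terminal sulfur on C1. C3-C5 rises to a double bond, with the two methyl groups on its C3 end. C6-C2 rises to a double bond. C5-C6 drops to a single bond, and C2-C1 drops to a single bond. Barriers from the reactant at its lowest located minimum, in electronic energy, in the gas phase, on geometries optimised at B3LYP-D3(BJ)/def2-SVP. This step's barrier is 25.0 kcal/mol at B3LYP-D3(BJ)/def2-SVP and 33.3 kcal/mol at ωB97M-V/def2-TZVP: it moves by +8.3 kcal/mol. That move has a median of +8.0 kcal/mol in its class (290 steps computed alike) and runs from +7.2 kcal/mol to +8.5 kcal/mol in eight of ten: this step lies inside that span. Take what B3LYP-D3(BJ)/def2-SVP gives for the barrier of a next step computed alike, add the class's median, and the result estimates the ωB97M-V/def2-TZVP barrier within an allowance of 0.8 kcal/mol: it held in eight of ten or more of these steps. Left as they are, this step's two barriers are 8.3 kcal/mol apart; once the median is added the distance is 0.3 kcal/mol (the sum: 33.0 kcal/mol): within the allowance. This step is one of the 290 steps counted.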